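Drawn with its atom labels, the reaction is `C[C:3]#[N+:8][O-:6].COC[C:2]#[CH:5]>>COC[c:2]1[o:6][n:8][c:3](C)[cH:5]1`.

As drawn, from left to right, this step is a 1,3-dipolar cycloaddition of a nitrile oxide to an alkyne.

A methyl group sits on C3, the carbon of the nitrile oxide. C3 is triply bonded to N8, which carries a positive formal charge and is joined to O6, which carries a negative one. In the alkyne, C2 bears a methoxymethyl group, attached through its methylene carbon, and C5 at the other end carries one hydrogen. Two new bonds form: C3-C5 joins the methyl-bearing carbon to the hydrogen-bearing alkyne end, and O6-C2 joins the oxygen to the carbon with the methoxymethyl group. In the product, an isoxazole, C3-N8 and C5-C2 are each drawn as double bonds, where the starting molecules have triple bonds, and neither N8 nor O6 carries a formal charge.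

Barriers are told in electronic energy, at B3LYP-D3(BJ)/def2-SVP; every barrier is taken from the separated molecules; nothing was optimised in a solvent model: the gas-phase geometries are kept, and the energy in such a model is computed on them as they are.

This step's barrier is 9.3 kcal/mol in the gas phase and 11.3 kcal/mol in a conductor-like polarizable continuum model of acetonitrile: the change of medium shifts the barrier by +2.0 kcal/mol.

Across the 285 steps counted in this class, a median shift of +2.0 kcal/mol is found, and a span of +1.1 kcal/mol to +2.9 kcal/mol for eight of ten; this step is one of the counted; it lies within that span.

Should a further step of the class come up, add 2.0 kcal/mol to its barrier in the gas phase to estimate the one in the conductor-like model of acetonitrile; that estimate has a margin of 0.9 kcal/mol, the span's greatest distance from the median; what the margin covers is the shift's spread among the counted steps, not a model's error.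

For the step at hand, 9.3 kcal/mol plus 2.0 kcal/mol gives 11.3 kcal/mol, the very value computed in the conductor-like model of acetonitrile, to the tenth; with nothing added the gap would be 2.0 kcal/mol.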